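What can be read off the drawing before any number is asked for? The reactant is `C=[CH:3]/[N:9]=[C:2](/N)[NH:4]O`. C3 is the inner carbon of a vinyl group and is bonded to the imine nitrogen N9. N9 is doubly bonded to C2. C2 bears an amino group and also N4, and N4 carries a hydrogen and a hydroxyl group. The products are `N[C:2]#[N:9]` and `C=[CH:3][NH:4]O`. To get there, N4-C3 forms, C3-N9 breaks and N4-C2 breaks. The four reacting atoms C2, N9, C3 and N4 make up a ring of four atoms at the transition state.

What would one expect from this alone? The forecaster pictured the lone pair on N4 attacking C3. It reasoned that the hydroxyl group on N4 helps that attack, and, mistakenly, that a vinyl group on C3 would steady the positive charge growing there; C3 is itself part of the vinyl group, so such a charge would get no allylic stabilisation. The forecaster expected the new bond to be made before N4 lets go of C2. The two cleavages were expected to come afterwards, so that the path would run in two stages through a single saddle point. The forecaster thought that this saddle point would sit midway. A four-centre arrangement and a disrupted amidine should be costly, the forecaster argued, and its figure for the barrier was set on those grounds.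

Before any of this can be tested, two conventions have to be known. For the energies: unless something else is named, an energy here is an electronic energy at B3LYP-D3(BJ)/def2-SVP in the gas phase, and a barrier is counted from the minimum at the reactant end of the path. For the bonds: bond orders are Wiberg bond orders in the IAO basis and charges are IAO charges.

Where do the four ring atoms stand on the way up, and what has been paid there? In the calculation, at 24% of the stretch of the path in which the bonds change the electronic energy at B3LYP-D3(BJ)/def2-SVP in the gas phase is 52.7 kcal/mol above the minimum at the reactant end of the path, with N4-C3 at 2.03 Å (bond order 0.15), C3-N9 at 1.54 Å (0.96), N4-C2 at 1.42 Å (1.00).

The next thing to know is where the top lies. On the location, the blind forecast that the transition state would be central holds: judged by how far the bond changes have come, the transition state is central.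

How high is that top? The path's own level yields an 83.4 kcal/mol barrier in electronic energy above the minimum at the reactant end of the path at B3LYP-D3(BJ)/def2-SVP in the gas phase. A single-point check on the same geometry returns an 80.1 kcal/mol barrier in electronic energy above the minimum at the reactant end of the path at ωB97M-V/def2-TZVP//B3LYP-D3(BJ)/def2-SVP in the gas phase. Set against this height, the blind forecast of 40.0 kcal/mol for the barrier in electronic energy above the minimum at the reactant end of the path at B3LYP-D3(BJ)/def2-SVP in the gas phase came out 43.4 kcal/mol too low.

Now the question of sequence, which needs the whole path and cannot be settled by one point of it. What do the two bonds at C3 do relative to each other? Along the path N4-C3 and C3-N9 change together. And what of the two bonds at N4? Here the blind forecast that N4-C3 would change before N4-C2 along the path holds: along the path N4-C2 lags behind N4-C3.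

Does that sequence split the path into separate parts? The forecast that the path would run in two stages does not hold: the path runs in one stage.

What remains to be looked at is the product end, where the bond from N4 to C2 is the one to watch: at 98% of the stretch of the path in which the bonds change the electronic energy at B3LYP-D3(BJ)/def2-SVP in the gas phase is 41.2 kcal/mol above the minimum at the reactant end of the path, with N4-C3 at 1.42 Å (bond order 1.05), C3-N9 at 2.59 Å (0.01), N4-C2 at 2.09 Å (0.15).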